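How high is the barrier when this ring leaves its chair? We put the molecule on the board: `c12c(c(/C=C/c3ccccn3)n[nH]2)ccc(c1)-c1sc(NC([CH2:6][C@@H:4]2[CH2:7][CH2:8][CH2:1][NH:5][CH2:3]2)=O)nc1C`. We walk around the moving part, C4-C3-N5-C1-C8-C7, and return to C4: a six-membered ring with a single nitrogen, N5, which carries H5. C4 carries C6, a methylene group leading to an amide. The amide nitrogen leads on to a thiazole with a methyl group, and that thiazole is joined to an indazole bearing a pyridylvinyl arm. No bond forms or breaks: this is a piperidine ring passing out of its chair. This whole arm hangs from the ring at C4 alone, and C3, C1, C8 and C7 carry only hydrogens. The source of both geometries and energies is a neural network potential, OrbMol v2. Which way do C6 and H5 point at the start? C6 on C4 is axial and H5 on N5 is equatorial in the starting chair. Which of the two chairs lies lower? Whether this chair is the lower of the two was not computed. Where does the ring go from here? From the chair the ring moves to a boat-like form. What does N5 do along the way? The sum of the three bond angles at N5 is about 330° in the chair, 337° at the saddle point and about 335° in the boat-like form. And how deep is the fold of the ring at each stage? The total pucker of the ring is 0.59 Å in the chair, 0.58 Å at the saddle point and 0.76 Å in the boat-like form. The potential imitates ωB97M-V with def2-TZVPD. Now we turn to the energies on the board. The zero is the first minimum, with gas-phase electronic energy. We find a barrier of 10.1 kcal/mol. The path was followed from a single initial conformer. Counted from the start, the final form is 5.6 kcal/mol higher. We also write down a return barrier of 4.5 kcal/mol. The inverted chair lies beyond this step and was not calculated.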